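`C#CCCCN1c2ccccc2[C:4](=[O:2])CS1(=O)=O.[RuH:6]<-1<-2<-3<-4<-5<-6(<-[cH]7[c]1([cH]5[cH]2[c]3([cH]47)C)C(C)C)[O]CC[NH:3]6C`

The organic partner is a ketone: C4 carries O2 inside a six-membered ring that also holds a sulfonyl group and shares an edge with a benzene ring, and the ring nitrogen bears a chain ending in an alkyne. It sits beside the ruthenium complex with no bond to the metal. Here is the step: `C#CCCCN1c2ccccc2[C:4](=[O:2])CS1(=O)=O.[RuH:6]<-1<-2<-3<-4<-5<-6(<-[cH]7[c]1([cH]5[cH]2[c]3([cH]47)C)C(C)C)[O]CC[NH:3]6C>>C#CCCCN1c2ccccc2[C@H:4]([OH:2])CS1(=O)=O.[Ru:6]1<-2<-3<-4<-5<-6([N:3](C)CC[O]1)<-[cH]1[cH]6[c]2([cH]3[cH]4[c]51C(C)C)C`

The source of both geometries and energies is the neural network potential OrbMol v2. The two drawn molecules lie together as a single complex at the start and at the end. Reading the metal side, an arrow marks a ligand atom that lends electrons to the metal, and neighbouring carbons with arrows are held side-on as one unit. The ligands on Ru6 at the start include cymene and an amino alkoxide; Ru6 also holds the hydride H6, and the amine nitrogen N3 carries H3 along with a methyl group. The step is the reduction of a carbonyl group by a ruthenium hydride and the amine bound beside it. As the drawing has it, C4-H6 and O2-H3 form, and Ru6-H6 and N3-H3 break. In the final drawing C4 is a stereocentre in a secondary alcohol, and the metal keeps its cymene ring.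

Questions for myself: do H6 and H3 travel in step, and does the path stop anywhere on the way? How far has each hydrogen got at the top?

Now the shapes. No bond lengths are given for the start and the end, as too few were checked. Take H6 first: at the saddle point Ru6-H6 measures 1.76 Å, and C4-H6 is 1.45 Å at the saddle point. Then H3: N3-H3 is 1.04 Å in the transition structure, and O2-H3 is 1.67 Å at the saddle. For the heavy atoms, O2-C4 is 1.27 Å in the transition structure, and Ru6-N3 is 2.14 Å in the transition structure. The angle Ru6-H6-C4 is 152° at the transition state, and at the saddle point the angle N3-H3-O2 comes to 165°. At this saddle point the hydride is in motion, and the proton remains on nitrogen. A stop on the way, at an ion pair in which only the hydride has moved, is not ruled out by this method, and it would mean a second saddle point.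

On to the energies. OrbMol v2 imitates ωB97M-V/def2-TZVPD, and a small network trained at that level on like steps corrected its electronic energies. What does the way up cost, and where does the step finish? The measure is gas-phase electronic energy, from the starting form. The step takes a climb of 10.4 kcal/mol to the saddle point. The barrier starts from one arrangement and conformer of the partners, and a lower one may exist. Counted from the start, the final form is 4.0 kcal/mol lower, which leaves 14.4 kcal/mol for the reverse step. Worth keeping in mind: zero-point energy is missing from the electronic energies, while a hydrogen moves in this step. The remaining steps of the cycle were not calculated.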